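What can be read off the drawings before anything is computed? The cyanomethyl member is drawn as `CC(C)(C)[N+:2](=[CH2:5])[O-:4].N#CC[C:3]#[CH:1]>>CC(C)(C)[N:2]1[CH2:5][CH:1]=[C:3](CC#N)[O:4]1`, the oxazol-2-yl member as `CC(C)(C)[N+:2](=[CH2:5])[O-:4].c1coc([C:3]#[CH:1])n1>>CC(C)(C)[N:2]1[CH2:5][CH:1]=[C:3](c2ncco2)[O:4]1`. In both, the same nitrone `[CH2:5]=[N+:2]([O-:4])C(C)(C)C` meets a terminal alkyne. C5-C1 and O4-C3 form, and a ring of five atoms closes. The tert-butyl group stands on N2 in both, and C1 carries a hydrogen in both. The one change stands on C3, an atom that gains a bond. In the cyanomethyl group a methylene carbon stands between C3 and the cyano group. In the oxazol-2-yl group a ring carbon is bonded directly to C3.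

What might one anticipate from these drawings alone? The forecaster reasoned that the methylene spacer would insulate the cyano group from the triple bond, and that this alkyne would behave like an ordinary alkyl-substituted one. It expected the conjugated oxazol-2-yl ring to pull density out of the alkyne and to delocalize the partial charge developing on C3. The forecaster concluded that the oxazol-2-yl member would have the lower barrier. It reasoned that the gap would stay limited because the substituent would act on only one reacting carbon.

Unless something else is named, an energy here is an electronic energy at ωB97M-V/def2-TZVP on geometries from B3LYP-D3(BJ)/def2-SVP in the gas phase and a barrier is counted from the separated molecules. The sequence of the two barriers: the blind forecast that the oxazol-2-yl member would have the lower barrier does not hold: the barrier in electronic energy above the separated molecules at ωB97M-V/def2-TZVP//B3LYP-D3(BJ)/def2-SVP in the gas phase for the cyanomethyl member, 9.1 kcal/mol, is lower than that for the oxazol-2-yl member, 11.1 kcal/mol. The blind forecast of 2.5 kcal/mol for the gap by which the oxazol-2-yl member would lie below the other, both barriers taken in electronic energy above the separated molecules at ωB97M-V/def2-TZVP//B3LYP-D3(BJ)/def2-SVP in the gas phase, came out 4.5 kcal/mol too large. What separates the two members in energy? The barrier in electronic energy above the separated molecules at ωB97M-V/def2-TZVP//B3LYP-D3(BJ)/def2-SVP in the gas phase of the oxazol-2-yl member lies 2.0 kcal/mol above that of the cyanomethyl member.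

What has to be known next is how far each new bond has come at each transition state. Bond orders are Wiberg bond orders in the IAO basis, at B3LYP-D3(BJ)/def2-SVP. C3 carries the change, and O4-C3 forms on that atom. How far has this bond come? The share of its change in bond order that O4-C3 has made at the transition state of the cyanomethyl member, 28%, is larger than that at the transition state of the oxazol-2-yl member, 20%. And the bond at the other alkyne carbon? The share of its change in bond order that C5-C1 has made at the transition state of the oxazol-2-yl member, 40%, is larger than that at the transition state of the cyanomethyl member, 34%. Inside the oxazol-2-yl member the two bonds can be set against each other: at the transition state of the oxazol-2-yl member, O4-C3 is less advanced than C5-C1. Taking the two bonds as a pair, the mean share of their change in bond order that the two forming bonds have made at the transition state of the cyanomethyl member, 31%, and that at the transition state of the oxazol-2-yl member, 30%, are about the same. How evenly do they change? The synchronicity at the transition state of the cyanomethyl member, 0.91, is larger than that at the transition state of the oxazol-2-yl member, 0.67. Where on the path does each saddle point stand? The transition state is early in both members.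

Where does the step end? The reaction energy in electronic energy between the separate, relaxed molecules of the two sides at ωB97M-V/def2-TZVP//B3LYP-D3(BJ)/def2-SVP in the gas phase for the oxazol-2-yl member, -52.3 kcal/mol, is higher than that for the cyanomethyl member, -54.0 kcal/mol. One check remains, with the method that made the geometries: the barrier in electronic energy above the separated molecules at B3LYP-D3(BJ)/def2-SVP in the gas phase for the cyanomethyl member, 4.1 kcal/mol, and that for the oxazol-2-yl member, 4.7 kcal/mol, are about the same.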